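Look with me at the bonds that change in `C[c:7]1o[c:3](N)[c:6](C)[c:1]1C>>C[C@@:7]12O[C@:3]1(N)[C:6](C)=[C:1]2C`. In the reactant `C[c:7]1o[c:3](N)[c:6](C)[c:1]1C` you see a ring of five atoms: one oxygen and four carbons. C7 and C3 are the two carbons that flank the oxygen. C3 carries the amino group, C7 a methyl group, and C6 and C1 carry a methyl group apiece. In the product `C[C:1]1=[C:6](C)[C@@:3]2(N)O[C@@:7]12C` a new bond C3-C7 forms across the ring. What does that do to the skeleton? C3, C7 and the oxygen now make a ring of three atoms, and C3, C6, C1 and C7 make a ring of four, the two joined along the new bond. As drawn, C3-C6 drops to a single bond, C6-C1 rises to a double bond, and C7-C1 drops to a single bond. Nothing breaks. Which other reactions change the same bonds?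

The members of the class share this much: C3-C7 forms, and C3-C6 and C6-C1 and C7-C1 change their bond order, from one reactant molecule, in the RGD1 data set, computed anew at B3LYP-D3(BJ)/def2-SVP. Nothing else is shared by rule. The numbers of the class are counted over the 39 reactions of this class from the RGD1 data set that we have computed anew, each with a path of our own that joins its two ends.

Before you lean on such a collection, ask how well it does on its own entries. You take out one entry, let the others speak for it, and compare. For that you need a convention for the energies: what follows is electronic energy at ωB97M-V/def2-TZVP on geometries from B3LYP-D3(BJ)/def2-SVP in the gas phase wherever nothing else is named, with each barrier counted from the minimum at the reactant end of the path. Done this way, the test leaves a mean absolute error of 5.7 kcal/mol for the card's own estimate of the barrier in electronic energy (the median of the other members), each member left out in turn. How often does it land close? The count says that for 23% of the members the left-out estimate lies within two kcal/mol of the calculated barrier.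

Now the anchor itself. Where does the middle of the collection lie? The computed barriers have a median barrier of the class of 86.2 kcal/mol in electronic energy above the minimum at the reactant end of the path. Toward the bottom of the spread you find a 10th-percentile barrier of the class of 75.5 kcal/mol. And the energy between the two ends of the path? There the collection has a median reaction energy of the class of 57.2 kcal/mol in electronic energy.

What does this say for our aminofuran, before its own saddle point is looked at? Here is the outcome: the class card's estimate of 86.1 kcal/mol for the barrier in electronic energy above the minimum at the reactant end of the path at ωB97M-V/def2-TZVP//B3LYP-D3(BJ)/def2-SVP in the gas phase, made without this reaction, came out 0.3 kcal/mol too low.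

Turn to the case's own numbers. The calculation for this ring closure finds an 86.4 kcal/mol barrier in electronic energy above the minimum at the reactant end of the path at ωB97M-V/def2-TZVP//B3LYP-D3(BJ)/def2-SVP in the gas phase. The product end of the path lies at a reaction energy of 59.5 kcal/mol in electronic energy between the minima at the two ends of the path at ωB97M-V/def2-TZVP//B3LYP-D3(BJ)/def2-SVP in the gas phase.

The lengths remain. How close have C3 and C7 come at the saddle points of the collection? You find a median C3-C7 length of 1.86 Å at the transition states of the class, and beside it a 10th-percentile C3-C7 length of 1.82 Å. For our reaction, the class card's estimate of 1.86 Å for C3-C7 at the transition state, made without this reaction, came out 0.01 Å too short. The optimised saddle point of this reaction, where the reacting atoms C3 and C7 form a ring of three atoms with the bridging oxygen, has C3-C7 measuring 1.87 Å at the transition state.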